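The question is this: for the step `C=[C:2]=[CH:7][C:5](=C)[C:8](C)(C)[CH3:6]>>C[C:8](C)=[CH2:6].C=[CH:2][CH:7]=[C:5]=C`, which bonds change, how high is the barrier, and what does the transition state look like?

The forecaster thought of a retro-ene fragmentation running in one concerted cyclic motion. The drawing shows what has to happen. C8 is a quaternary carbon bearing three methyl groups, of which C6 is one, and C8 is bonded to C5. C5 carries a terminal methylene and is joined through C7 to C2, the central carbon of an allene. H6 sits on C6. The C6-H6 bond breaks and the C2-H6 bond forms, and C8-C5 breaks as well. C8-C6 rises to a double bond and leaves as `[CH2:6]=[C:8](C)C`. In the other fragment, `C=[C:5]=[CH:7][CH:2]=C`, C5-C7 rises to a double bond, C7-C2 drops to a single bond, and C5 is the central carbon of a new allene. The reacting atoms form a ring of six: H6, C6, C8, C5, C7 and C2.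

The forecaster expected C2 to be a good sink for the migrating hydrogen. The forecaster thought that an allene centre would be eager to rehybridize. The forecaster reasoned that cleavage at the quaternary carbon would help and that the conjugated fragment would be stabilized. The forecaster argued that a strong carbon-carbon sigma bond and a methyl carbon-hydrogen bond would still have to be cleaved. It concluded that the barrier would lie under that of an unactivated retro-ene. For the geometry, the forecaster pictured both partial bonds to H6 as stretched and nearly symmetric. The forecaster mistakenly assumed that a mild endothermicity would place H6 slightly closer to C6 than to C2, whereas by Hammond's postulate an uphill step favours a later transition state, with H6 shifted towards C2. The forecaster concluded that the transition state would be central overall.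

Now to the energies. Unless something else is named, an energy here is an electronic energy at ωB97M-V/def2-TZVP on geometries from B3LYP-D3(BJ)/def2-SVP in the gas phase, and a barrier is counted from the minimum at the reactant end of the path. For the whole fragmentation the calculation gives a reaction energy of 20.1 kcal/mol in electronic energy between the minima at the two ends of the path at ωB97M-V/def2-TZVP//B3LYP-D3(BJ)/def2-SVP in the gas phase. Next comes the height of the saddle point. With the saddle point and the minima on both sides kept as optimised at B3LYP-D3(BJ)/def2-SVP, the barrier in electronic energy above the minimum at the reactant end of the path in the gas phase comes to 64.7 kcal/mol at B3LYP-D3(BJ)/def2-SVP, 72.7 kcal/mol at M06-2X/def2-TZVP and 73.7 kcal/mol at ωB97M-V/def2-TZVP. The blind forecast of 45.0 kcal/mol for the barrier in electronic energy above the minimum at the reactant end of the path at ωB97M-V/def2-TZVP//B3LYP-D3(BJ)/def2-SVP in the gas phase came out 28.7 kcal/mol too low.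

Where does the hydrogen stand at the saddle point? On the side of its new partner, the optimised structure has a C2-H6 distance of 1.21 Å at the transition state, and the path ends with a C2-H6 distance of 1.09 Å at the product end of the path. The blind forecast of 1.40 Å for C2-H6 at the transition state came out 0.19 Å too long. On the side of its old partner, the path opens with a C6-H6 distance of 1.10 Å at the reactant end of the path, and the saddle point has a C6-H6 distance of 1.53 Å at the transition state. The forecast of 1.36 Å for C6-H6 came out 0.17 Å too short. Set side by side, C6-H6 at the transition state, 1.53 Å, is longer than C2-H6, 1.21 Å.

The bond that joins the two fragments comes next. The path opens with a C8-C5 distance of 1.54 Å at the reactant end of the path, and the computed saddle point has a C8-C5 distance of 2.05 Å at the transition state.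

The electronic side of the picture needs a convention: the charges are IAO charges and the bond orders are of Wiberg's kind, in the IAO basis, at B3LYP-D3(BJ)/def2-SVP. The three bonds that form or break show a bond order of 0.63 for C2-H6 at the transition state, a bond order of 0.30 for C6-H6 and a bond order of 0.48 for C8-C5. Between the two that break, the bond order of C6-H6 at the transition state, 0.30, is smaller than that of C8-C5, 0.48. The three skeleton bonds that change in order show a bond order of 1.37 for C8-C6 at the transition state, a bond order of 1.45 for C5-C7 and a bond order of 1.31 for C7-C2.

What of the charges on the atoms that exchange the hydrogen? The path opens with C6 with a charge of -0.38 e at the reactant end of the path, and the saddle point has C6 with a charge of -0.31 e at the transition state. At the receiving end the calculation has C2 with a charge of 0.02 e at the reactant end of the path, and then C2 with a charge of -0.08 e at the transition state. The hydrogen itself appears as H6 with a charge of 0.13 e at the reactant end of the path, and then as H6 with a charge of 0.14 e at the transition state.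

How far has each bond come? C2-H6 has made 67% of its change in bond order. C6-H6 has made 69% of its change in bond order. C8-C5 has made 51% of its change in bond order. Comparing the two bonds to hydrogen, at the transition state, C6-H6 and C2-H6 are about equally far along. Beside the carbon-carbon bond, at the transition state, C2-H6 is further along than C8-C5, and C6-H6 is further along than C8-C5 at the transition state. Over the whole path, along the path the bonds change in one stage. For the three bonds as a group, on average the three forming and breaking bonds stand at 62% of their change in bond order at the transition state. The blind forecast that the transition state would be central does not hold: the saddle point is late.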